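Bonds to make and break in `CC(=O)OC[Se:7]C.CC(C)[C:9](=[O:5])[O:3][OH:1]>>CC(=O)OC[Se@:7](C)=[O:1].CC(C)[C:9]([OH:5])=[O:3]`: Se7-O1 and H1-O5 form, O1-H1 and O1-O3 break. The step drawn here, read from left to right, is an oxidation of a selenide to the selenoxide by a peracid. Partner A is `C[Se:7]COC(C)=O`, which bears Se7, and partner B is `CC(C)[C:9](=[O:5])[O:3][OH:1]`, which bears O1, O3, O5, H1 and C9.

Read the structures first. Se7 carries a methyl group and a methylene group, and that methylene is bonded to the ester oxygen. In partner B, O1 is the outer oxygen of the oxygen-oxygen link and carries H1; O3 joins O1 to C9, and C9 bears O5 and an isopropyl group. So O1 ends on Se7 and H1 ends on O5. On the acid side, C9-O5 drops to a single bond and O3-C9 rises to a double bond.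

Open questions: how far has each of the four bonds come at the saddle point? Does O1-H1 break along with O1-O3, or does it wait? Which partner gives up electrons, and which one pays for the bending?

The optimised transition state has lengths of 2.32 Å for Se7-O1 and 1.78 Å for H1-O5 and 0.99 Å for O1-H1 and 1.77 Å for O1-O3 at the transition state. For comparison, the reactant end has O1-O3 measuring 1.43 Å at the reactant end of the path and O1-H1 measuring 0.99 Å.

One convention: by bond order is meant the Wiberg bond order in the IAO basis, by charge the IAO charge, at B3LYP-D3(BJ)/def2-SVP. Se7-O1 has covered 34% of the way to its product bond order at the transition state, and O1-O3 has covered 42% of the way to its product bond order. At H1, H1-O5 has covered 7% of the way to its product bond order, and O1-H1 has covered 3% of the way to its product bond order. Along the path O1-H1 lags behind O1-O3. Along the path H1-O5 and O1-H1 change together. The four forming and breaking bonds have made 21% of their change in bond order on average at the transition state, and this is an early transition state. The path runs in one stage.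

What stretches in the imaginary mode? The saddle point has a single imaginary frequency of 268i cm-1. Se7-O1 makes up 49% of the stretching of the four forming and breaking bonds in the imaginary mode, and O1-O3 makes up 50% of the stretching of the four forming and breaking bonds in the imaginary mode.

Now the electrons. Partner A has given up 0.37 e of charge at the transition state, and partner B has taken up 0.37 e of charge at the transition state. Se7 carries a charge of 0.14 e on Se7 at the reactant end of the path and a charge of 0.44 e on Se7 at the transition state. Of the two orbital pairings, the gap from the HOMO of partner A to the LUMO of partner B at B3LYP-D3(BJ)/def2-SVP, 5.7 eV, is smaller than the gap from the HOMO of partner B to the LUMO of partner A at B3LYP-D3(BJ)/def2-SVP, 7.6 eV.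

For the energies, unless the sentence names something else, read every energy as electronic energy at ωB97M-V/def2-TZVP on geometries from B3LYP-D3(BJ)/def2-SVP in the gas phase and every barrier as measured from the complex of the two partners. What does the bending cost? The electronic distortion energy of partner B at B3LYP-D3(BJ)/def2-SVP in the gas phase, 19.7 kcal/mol, is larger than that of partner A, 2.6 kcal/mol. Against that stands an electronic interaction energy of -21.4 kcal/mol between the two distorted partners at the transition state at B3LYP-D3(BJ)/def2-SVP in the gas phase.

How high is the barrier? The calculation gives a barrier of 18.4 kcal/mol in electronic energy above the complex of the two partners at ωB97M-V/def2-TZVP//B3LYP-D3(BJ)/def2-SVP in the gas phase.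

Where does the step end? The computed path closes with a reaction energy of -42.1 kcal/mol in electronic energy between the minima at the two ends of the path at ωB97M-V/def2-TZVP//B3LYP-D3(BJ)/def2-SVP in the gas phase.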